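The hydrogen member: `C/[N:4]=[C:2](\C)[O:3][c:7]1ccccc1>>C[N:4]([C:2](C)=[O:3])[c:7]1ccccc1`

The fluoro member: `C/[N:4]=[C:2](\C)[O:3][c:7]1ccc(F)cc1>>C[N:4]([C:2](C)=[O:3])[c:7]1ccc(F)cc1`

As drawn, from left to right, either reaction is a Chapman rearrangement.

Both reactions share one reacting core. In each reactant, C2 carries a methyl group, a double bond to N4 and a single bond to O3. N4 carries a second methyl group, and O3 links C2 to C7, a carbon of a benzene ring, which makes each reactant an aryl imidate. In both reactions, C7-N4 forms and C7-O3 breaks, so the ring passes from oxygen to nitrogen. O3-C2 rises to a double bond, and C2-N4 drops to a single bond. The two members differ at one ring position. In the hydrogen member, the ring carbon para to C7 carries hydrogen; in the fluoro member, that carbon carries fluorine. The fluorine therefore sits on no atom that gains or loses a bond and on no neighbour of such an atom: three ring bonds separate its carbon from C7. The hydrogen member gives a tertiary amide in which N4 bears the methyl group, the acetyl group through C2, and the phenyl ring through C7. The fluoro member gives the corresponding amide, with fluorine para to C7.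

One set of geometries, from the gas phase, serves both media; a gap is called only where it is larger than 1.0 kcal/mol; a barrier means, for both members, the height above the reactant at its lowest located minimum; the kind of energy and the level stay the same throughout: electronic energy, at B3LYP-D3(BJ)/def2-SVP.

In the gas phase one finds a barrier of 40.8 kcal/mol for the hydrogen member and of 41.9 kcal/mol for the fluoro member: the hydrogen member has the lower one, by 1.1 kcal/mol.

The barriers in a conductor-like polarizable continuum model of acetonitrile are 38.4 kcal/mol for the hydrogen member and 39.4 kcal/mol for the fluoro member; at 1.0 kcal/mol apart the two are too close to call.

The hydrogen member's barrier moves by -2.4 kcal/mol from the gas phase to the conductor-like model of acetonitrile, the fluoro member's by -2.5 kcal/mol; the gap, the fluoro member's barrier less the hydrogen member's, goes from +1.1 kcal/mol to +1.0 kcal/mol: a move of 0.1 kcal/mol.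

Among 178 counted pairs that 132 reactions of the class form, the sizes of the moves have these medians: 2.1 kcal/mol for a barrier, 0.7 kcal/mol for a gap; for eight of ten gaps the move is 1.6 kcal/mol or less; of the 99 pairs whose gap is called in the gas phase, the order is kept in the conductor-like model of acetonitrile by 77, turned round by none and too close to call for 22; this pair is one of those counted.

When a further pair of the class is taken up, the gap in the gas phase carries over to the conductor-like model of acetonitrile as it is, within 1.6 kcal/mol in eight cases of ten; a barrier by itself moves by 2.1 kcal/mol in the median, at least twice as far as a gap (0.7 kcal/mol); what is counted is how the change of medium carries through a pair, not the error of the continuum model.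

For this pair the gap's move is 0.1 kcal/mol: within the 1.6 kcal/mol of eight in ten; and the order that is called in the gas phase cannot be called in the conductor-like model of acetonitrile.

How often such an estimate holds was counted on some computed cases of the class; for further cases it may hold less often.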